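Let us begin with what the forecaster had to go on: the drawn structures, the bonds that change, the level and the medium, and no computed number at all. We put the reaction on the board: `C[N:5](C)[C@@H:6](C)[C@@H:9](C)[C:3]#N>>C/[CH:6]=[CH:9]\C.C[N:5](C)[C:3]#N`. Reading the labels, C6 carries N5 with its two methyl groups, and also one methyl group of its own. Its neighbour C9 carries C3 of the cyano group and a methyl group. N5-C3 forms, while C9-C3 and C6-N5 break. C6-C9 rises to a double bond. The products are `C/C=C\C` and `CN(C)C#N`.

The forecaster pictured one motion in which the nitrogen would swing over to the cyano carbon as both backbone bonds let go. It reasoned that a four-membered array of sigma bonds would be electronically disfavoured. It expected some rescue from the nitrogen lone pair attacking the nitrile carbon from the side. The forecaster argued that two strong sigma bonds would have to be largely broken before the new alkene and the other fragment paid anything back. It therefore expected a barrier above ordinary pericyclic steps and below a stepwise homolysis. The methyl groups should nudge that barrier down slightly. The forecaster judged C6-N5 a polar bond that would stretch with help from the forming bond. The forecaster judged C9-C3 the stronger and less polar bond and expected it to end somewhat longer at the saddle point. Bond breaking and bond making should be roughly balanced, and the forecaster assumed a step close to thermoneutral, so it concluded that the transition state would sit centrally on the path.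

Now to the calculation. What follows is electronic energy at ωB97M-V/def2-TZVP on geometries from B3LYP-D3(BJ)/def2-SVP in the gas phase wherever nothing else is named, with each barrier counted from the minimum at the reactant end of the path. Between the two ends of the path the calculation places a 21.2 kcal/mol reaction energy in electronic energy between the minima at the two ends of the path at ωB97M-V/def2-TZVP//B3LYP-D3(BJ)/def2-SVP in the gas phase. At this level the step is more uphill than the nearly thermoneutral one that the forecaster assumed. At the saddle point itself, the barrier in electronic energy above the minimum at the reactant end of the path in the gas phase, always with the saddle point and the minima on both sides as optimised at B3LYP-D3(BJ)/def2-SVP, comes to 68.2 kcal/mol at B3LYP-D3(BJ)/def2-SVP, 77.3 kcal/mol at M06-2X/def2-TZVP and 76.9 kcal/mol at ωB97M-V/def2-TZVP. The blind forecast of 52.0 kcal/mol for the barrier in electronic energy above the minimum at the reactant end of the path at ωB97M-V/def2-TZVP//B3LYP-D3(BJ)/def2-SVP in the gas phase came out 24.9 kcal/mol too low.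

Now the geometry. The optimised saddle point has a single imaginary frequency of 335i cm-1, and N5, C3, C9 and C6 form a ring of four atoms. Take the bond to the cyano carbon, with C9-C3 measuring 1.47 Å at the reactant end of the path and C9-C3 measuring 1.68 Å at the transition state. The forecast of 2.15 Å for C9-C3 came out 0.47 Å too long. The bond to nitrogen comes next, with C6-N5 measuring 1.45 Å at the reactant end of the path and C6-N5 measuring 2.15 Å at the transition state. The forecast of 2.05 Å for C6-N5 came out 0.10 Å too short, which counts as a hit. The new bond shows N5-C3 measuring 1.49 Å and N5-C3 measuring 1.33 Å at the product end of the path.

Lengths alone leave open how far each bond has come, and for that we need a convention: charges are IAO charges and bond orders are Wiberg bond orders in the IAO basis, at B3LYP-D3(BJ)/def2-SVP. The saddle point carries an N5-C3 bond order of 0.86 at the transition state, a C9-C3 bond order of 0.69 and a C6-N5 bond order of 0.38. Against the two ends of the path, N5-C3 stands at 72% of its change in bond order, and C9-C3 stands at 34% of its change in bond order. For the remaining bond, C6-N5 stands at 63% of its change in bond order. N5-C3 is further along than C9-C3 at the transition state, and at the transition state, C9-C3 is less advanced than C6-N5. Over all three bonds, the three forming and breaking bonds have made 56% of their change in bond order on average at the transition state. As for where the saddle point sits on the path, the blind forecast that the transition state would be central holds: the saddle point is central.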